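`CCOc1cccc([C:4]#[N+:1][S-:9])c1.Br[C:6]#[CH:3]`

What barrier and reaction energy does the step below have at each of four levels of theory, and how far does the barrier shift against the level of the optimisation?

The nitrile carbon C4 carries a phenyl ring with an ethoxy group meta to it, and C4 is triply bonded to N1, which carries the terminal sulfur S9. In the alkyne, C6 bears the bromine and C3 bears the hydrogen. The step as drawn is `CCOc1cccc([C:4]#[N+:1][S-:9])c1.Br[C:6]#[CH:3]>>CCOc1cccc(-[c:4]2[n:1][s:9][c:6](Br)[cH:3]2)c1`. C4-C3 and S9-C6 are the two bonds that form, and the bromine stays on C6, now a ring carbon joined to S9. The product has a five-membered ring of sulfur, nitrogen and three carbons.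

The step drawn here, read from left to right, is a 1,3-dipolar cycloaddition of a nitrile sulfide to an alkyne.

The saddle point and the minima on both sides were optimised at B3LYP-D3(BJ)/def2-SVP, and every other level in this answer is a single point on those geometries. How high is the barrier at that level of optimisation, and what is the reaction energy?

Barriers are counted from the separated molecules; unless something else is named they are given in electronic energy, in the gas phase, at B3LYP-D3(BJ)/def2-SVP. The calculation arrives at a barrier of 8.8 kcal/mol in electronic energy above the separated molecules at B3LYP-D3(BJ)/def2-SVP in the gas phase. For the whole step it has a reaction energy of -84.3 kcal/mol in electronic energy between the separate, relaxed molecules of the two sides at B3LYP-D3(BJ)/def2-SVP in the gas phase.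

What happens when only the basis set is exchanged, at B3LYP-D3(BJ)/6-31G(d)? On those geometries the result is a barrier of 8.7 kcal/mol in electronic energy above the separated molecules at B3LYP-D3(BJ)/6-31G(d)//B3LYP-D3(BJ)/def2-SVP in the gas phase. Beside it stands a reaction energy of -85.6 kcal/mol in electronic energy between the separate, relaxed molecules of the two sides at B3LYP-D3(BJ)/6-31G(d)//B3LYP-D3(BJ)/def2-SVP in the gas phase. In electronic energy in the gas phase, the change from B3LYP-D3(BJ)/def2-SVP to B3LYP-D3(BJ)/6-31G(d)//B3LYP-D3(BJ)/def2-SVP moves the barrier, counted from the separated molecules, by 0.1 kcal/mol, which counts as about the same.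

What does a change of functional on that basis set do, at M06-2X/6-31G(d)? On the same geometries the calculation now has a barrier of 13.1 kcal/mol in electronic energy above the separated molecules at M06-2X/6-31G(d)//B3LYP-D3(BJ)/def2-SVP in the gas phase. With it comes a reaction energy of -86.5 kcal/mol in electronic energy between the separate, relaxed molecules of the two sides at M06-2X/6-31G(d)//B3LYP-D3(BJ)/def2-SVP in the gas phase. In electronic energy in the gas phase, the change from B3LYP-D3(BJ)/def2-SVP to M06-2X/6-31G(d)//B3LYP-D3(BJ)/def2-SVP raises the barrier, counted from the separated molecules, by 4.3 kcal/mol.

And what of PBE0-D3(BJ)/def2-TZVP, where functional and basis set both differ from those of the optimisation? Here the calculation reaches a barrier of 10.4 kcal/mol in electronic energy above the separated molecules at PBE0-D3(BJ)/def2-TZVP//B3LYP-D3(BJ)/def2-SVP in the gas phase. The step as a whole comes to a reaction energy of -93.8 kcal/mol in electronic energy between the separate, relaxed molecules of the two sides at PBE0-D3(BJ)/def2-TZVP//B3LYP-D3(BJ)/def2-SVP in the gas phase. In electronic energy in the gas phase, the change from B3LYP-D3(BJ)/def2-SVP to PBE0-D3(BJ)/def2-TZVP//B3LYP-D3(BJ)/def2-SVP raises the barrier, counted from the separated molecules, by 1.6 kcal/mol.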